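`[H]/N=C\[C:5](=O)[CH2:7][C:3](=O)[CH2:6]C`

Four atoms carry the whole event: at the saddle point C5, C7, C3 and C6 form a ring of four atoms, and each bond that changes lies between members of that set. The reactant `[H]/N=C\[C:5](=O)[CH2:7][C:3](=O)[CH2:6]C` has the methylene carbon C7 placed between two carbonyl carbons, C5 and C3. C5 bears the imine end of the chain, and C3 bears the ethyl group through its methylene carbon C6. With labels the step is written `[H]/N=C\[C:5](=O)[CH2:7][C:3](=O)[CH2:6]C>>O=[C:3]=[CH2:7].[H]/N=C\[C:5](=O)[CH2:6]C`. Reading it from the drawn structures, C7-C5 breaks and C6-C3 breaks, while C6-C5 forms. The ethyl group thus passes from one carbonyl carbon to the other, and the unit of C7 and C3 with its oxygen leaves as `[CH2:7]=[C:3]=O`, in which C7-C3 rises to a double bond. What remains is `[H]/N=C\C(=O)CC`, the chain without that two-carbon unit.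

Two carbon-carbon bonds are given up in one step and one is made. How high is the saddle point for such an exchange, and what is the energy balance once the two products have parted? Beyond that stands the question that this case is meant to illustrate: how does the number depend on the level named with it, when the structures themselves are left untouched? Before any energy is quoted the convention needs stating: the level is B3LYP-D3(BJ)/def2-SVP in the gas phase and the energies are given in electronic energy, unless something else is named; a barrier is counted from the minimum at the reactant end of the path.

For the climb to the four-membered saddle point the calculation finds a barrier of 86.3 kcal/mol in electronic energy above the minimum at the reactant end of the path at B3LYP-D3(BJ)/def2-SVP in the gas phase. Across the step the same treatment yields a reaction energy in electronic energy between the minima at the two ends of the path at B3LYP-D3(BJ)/def2-SVP in the gas phase that comes to 22.6 kcal/mol.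

The other levels enter as single points on these optimised structures. Taking the parent of the geometry's own level next, the result is a barrier of 87.5 kcal/mol in electronic energy above the minimum at the reactant end of the path at B3LYP/def2-SVP//B3LYP-D3(BJ)/def2-SVP in the gas phase. As a shift, going from B3LYP-D3(BJ)/def2-SVP to B3LYP/def2-SVP//B3LYP-D3(BJ)/def2-SVP, in electronic energy in the gas phase, raises the barrier, counted from the minimum at the reactant end of the path, by 1.2 kcal/mol. For the balance of the step this level has a reaction energy in electronic energy between the minima at the two ends of the path at B3LYP/def2-SVP//B3LYP-D3(BJ)/def2-SVP in the gas phase that comes to 21.2 kcal/mol.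

The remaining level differs in name on both counts, and it returns a barrier of 87.1 kcal/mol in electronic energy above the minimum at the reactant end of the path at ωB97M-V/def2-TZVP//B3LYP-D3(BJ)/def2-SVP in the gas phase. Its value for the step as a whole is a reaction energy in electronic energy between the minima at the two ends of the path at ωB97M-V/def2-TZVP//B3LYP-D3(BJ)/def2-SVP in the gas phase that comes to 21.1 kcal/mol. Set against the starting point, going from B3LYP-D3(BJ)/def2-SVP to ωB97M-V/def2-TZVP//B3LYP-D3(BJ)/def2-SVP, in electronic energy in the gas phase, moves the barrier, counted from the minimum at the reactant end of the path, by 0.8 kcal/mol, which counts as about the same.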